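`[F:3][C:9][F:8].CC[C:1]#[C:7]CC`

Notes to self on this one. Read the groups off the drawing to begin with. C9 carries two fluorines, F3 and F8, and nothing else. C1 and C7 are joined by a triple bond, and each of them carries one ethyl group, so the two alkyne carbons bear the same groups. The reaction as drawn is `[F:3][C:9][F:8].CC[C:1]#[C:7]CC>>CC[C:1]1=[C:7](CC)[C@@:9]1([F:3])[F:8]`. As drawn, from left to right, this step is an addition of a singlet carbene to an alkyne (a cyclopropene forms). Two bonds form, C9-C1 and C9-C7. C1-C7 is drawn triple on the left and double on the right. The ring on the right has three atoms. F3-C9 and C9-F8 are drawn single on both sides, and the ethyl groups stay where they were.

From these structures alone, what would one expect? The forecaster reasoned that lone pairs on the two fluorines would feed the empty orbital of the carbene carbon and make it sluggish. A real barrier should then stand above the weakly bound complex. It argued that a triple bond would be a poorer partner than an alkene for such a carbene. The forecaster reasoned that identical groups on the alkyne carbons gave no electronic reason for one new bond to lead, so the two should change together. A single smooth stage would be expected, with no intermediate and no hidden shoulder. The forecaster judged the step strongly exothermic, so the transition state should come early.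

Now the path, read from the reactant end. What follows is electronic energy at B3LYP-D3(BJ)/def2-SVP in the gas phase wherever nothing else is named, with each barrier counted from the complex of the two partners. Bond orders are Wiberg bond orders in the IAO basis and charges are IAO charges. The atoms to watch are C9, C1 and C7. At 3% of the stretch of the path in which the bonds change the electronic energy at B3LYP-D3(BJ)/def2-SVP in the gas phase is 1.9 kcal/mol above the complex of the two partners, with C9-C1 at 2.53 Å (bond order 0.09), C9-C7 at 2.73 Å (0.09).

Where does the transition state lie? The transition state comes at 36% of the stretch of the path in which the bonds change.

How high does it stand? The calculation gives a 10.0 kcal/mol barrier in electronic energy above the complex of the two partners at ωB97M-V/def2-TZVP//B3LYP-D3(BJ)/def2-SVP in the gas phase. The path itself has a 5.8 kcal/mol barrier in electronic energy above the complex of the two partners at B3LYP-D3(BJ)/def2-SVP in the gas phase. The blind forecast of 10.0 kcal/mol for the barrier in electronic energy above the complex of the two partners at B3LYP-D3(BJ)/def2-SVP in the gas phase was 4.2 kcal/mol too high.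

Next, position on the path. The blind forecast that the transition state would be early holds: the two forming bonds have made 33% of their change in bond order at the transition state, on average: by that measure (under 40% early, over 60% late) it is early; where it lies on the way, in per cent of the stretch, is another measure.

What about each forming bond on its own? C9-C1 reaches half of its change at 43% of the stretch of the path in which the bonds change. C9-C7 reaches half of its change at 53% of that stretch. The blind forecast that the two bonds would change together along the path has the numbers leaning against it: they put C9-C1 ahead, though not by enough on every measure for a firm call. The forecast that the path would run in one stage holds: along the path the bonds change in one stage.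

Back to C9-C1 and C9-C7 once more. At 96% of the stretch of the path in which the bonds change the electronic energy at B3LYP-D3(BJ)/def2-SVP in the gas phase is 22.2 kcal/mol below the complex of the two partners, with C9-C1 at 1.42 Å (bond order 1.04), C9-C7 at 1.67 Å (0.85). The point at 96% of that stretch is not the path's end: its energy stands 28.8 kcal/mol above the minimum at the product end of the path. The step has a reaction energy in electronic energy between the minima at the two ends of the path at B3LYP-D3(BJ)/def2-SVP in the gas phase that comes to -51.0 kcal/mol.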